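Start with the groups that sit on the reacting atoms in this reaction: `CC(C)/[CH:5]=[S+:6]/[O-:8].CNC(=O)[CH:9]=[CH2:7]>>CNC(=O)[C@@H:9]1[O:8][S:6][C@@H:5](C(C)C)[CH2:7]1`. The step drawn here, read from left to right, is a 1,3-dipolar cycloaddition of a sulfine (a thiocarbonyl oxide) to an alkene.

In the sulfine, C5 carries one hydrogen and an isopropyl group, and it is double-bonded to S6. S6 has a formal plus charge and holds O8 by a bond drawn as single. O8 has the formal minus charge and is attached to nothing else. S6 has no further substituent. The alkene partner is an acrylamide, with its double bond between C7 and C9. C7 is a methylene end with two hydrogens. C9 carries one hydrogen and the amide carbonyl carbon, and that carbonyl carbon bears a nitrogen with one hydrogen and one methyl group. The amide group therefore sits directly on C9, and the isopropyl group directly on C5.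

Two bonds form in this step. C5-C7 is a new carbon-carbon bond, joining the isopropyl-bearing carbon of the sulfine to the methylene end of the alkene. O8-C9 is a new bond, joining the sulfine oxygen to the amide-bearing carbon of the alkene. C5-S6 drops to a single bond, and C7-C9 drops to a single bond. At the saddle point the reacting atoms form a ring of five atoms, and the transition state is exo, with the amide carbonyl group s-cis to the reacting C7-C9 double bond.

The product holds a new five-membered ring of C5, S6, O8, C9 and C7, with both formal charges gone. C5 now bears the isopropyl group and C9 the amide group, and both are stereocentres as drawn.

Gas phase, electronic energies, barriers from the separated molecules; the geometries come from B3LYP-D3(BJ)/def2-SVP. From B3LYP-D3(BJ)/def2-SVP to ωB97M-V/def2-TZVP this step's barrier goes from 3.1 kcal/mol to 14.9 kcal/mol: by +11.8 kcal/mol. For that change the class's median is +11.7 kcal/mol over 423 steps computed alike; eight of ten lie between +10.7 kcal/mol and +12.6 kcal/mol; this step lies inside that span. In eight of ten or more of these steps the class's median, added to the barrier at B3LYP-D3(BJ)/def2-SVP, gave the barrier at ωB97M-V/def2-TZVP to within 1.0 kcal/mol: on a next step of the class computed alike allow for that much. For this step the sum is 14.8 kcal/mol and the barrier at ωB97M-V/def2-TZVP 14.9 kcal/mol: 0.1 kcal/mol apart, within the allowance.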